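`COC(=O)C1CCN(CCC[C:6](c2ccc(F)cc2)=[O:3])CC1.[RuH:4]<-1<-2<-3<-4<-5<-6([N](CC[NH2:5]6)S(C)(=O)=O)<-[cH]6[c]1([cH]2[c]3(C)[cH]5[c]64C)C`

Begin with what stays the same on both sides of this step: the methyl ester on its piperidine ring, the fluorophenyl ring on C6, and the sulfonyl group on the chelate of Ru4 all come through untouched. Here is the step: `COC(=O)C1CCN(CCC[C:6](c2ccc(F)cc2)=[O:3])CC1.[RuH:4]<-1<-2<-3<-4<-5<-6([N](CC[NH2:5]6)S(C)(=O)=O)<-[cH]6[c]1([cH]2[c]3(C)[cH]5[c]64C)C>>COC(=O)C1CCN(CCC[C@H:6](c2ccc(F)cc2)[OH:3])CC1.[Ru:4]<-1<-2<-3<-4<-56([NH:5]CC[N]6S(=O)(C)=O)<-[cH]6[c]5([cH]4[c]1(C)[cH]2[c]36C)C`. Arrows mark atoms through which ligands lend electrons to the metal, and neighbouring carbons with arrows are held side-on as one unit. What sits on the metal? At the start Ru4 bears mesitylene and a mesylated ethylenediamine. The hydride H4 also sits on Ru4, the proton H5 sits on N5, and C6 carries O3 as a ketone. What happens here is the reduction of a carbonyl group by a ruthenium hydride and the amine bound beside it. Which bonds change? As drawn, C6-H4 and O3-H5 form while Ru4-H4 and N5-H5 break. Geometries and energies were computed with a neural network potential, OrbMol v2. At the start and at the end the two molecules form a single complex.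

The forecaster was given the drawing, the kind of step, the method and a note on the starting form, but no number. The forecaster judged the hydride on Ru4 fairly rich, with the mesitylene ring pushing density onto the metal and the sulfonyl group withdrawing some of it. It reasoned that the acidic proton on N5 already held O3 in a hydrogen bond at the start, polarising the carbonyl. It dismissed the para-fluorine and the amino ester chain as minor, and it counted on an edge-to-face attraction between the aryl ring and the mesitylene. It expected a concerted but asynchronous outer-sphere path, with H4 moving first and H5 following late. It reasoned that a bound start and a pre-activated carbonyl left only a small electronic barrier, and it pictured an early to central saddle. It weighed the lost aryl-carbonyl conjugation and the unsaturated amido metal against the new carbon-hydrogen and oxygen-hydrogen bonds, and it expected a step slightly downhill.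

What does the calculation find at the top of the path? The hydride still bridges metal and carbon at the transition state, nearer to carbon, while the proton is on the move. At the saddle point C6-H4 comes to 1.23 Å, and at the saddle point O3-H5 comes to 1.39 Å. At the transition state Ru4-H4 reads 1.96 Å, and N5-H5 is 1.14 Å in the transition structure. At the saddle point O3-C6 stands at 1.32 Å, and Ru4-N5 comes to 2.09 Å at the transition state. At the saddle point the angle Ru4-H4-C6 comes to 150°, and the angle N5-H5-O3 measures 167° in the transition state. In the arrangement computed, the aromatic ring on C6 faces the ring ligand of Ru4. No bond lengths are given for the start and the end, as too few were checked. A stop on the way, at an ion pair in which only the hydride has moved, is not ruled out by this method, and it would mean a second saddle point. How did the forecast picture of the saddle fare? The guess for C6-H4 in the transition state, 1.55 Å, lay 0.32 Å too long, and the guess for Ru4-H4 at the saddle, 1.73 Å, turned out 0.23 Å too short.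

OrbMol v2 was fitted to ωB97M-V/def2-TZVPD; a small network taught at that level on like steps corrected the electronic energies. Zero-point energy is left out of the electronic energies, while a hydrogen moves in this step. Gas-phase electronic energy is meant, counted from the starting form. What of the barrier? The path passes through a saddle point 21.6 kcal/mol above the start. The start is one located arrangement of the partners, in one conformer, which need not be the lowest. On the barrier the forecaster said 7.0 kcal/mol, which is 14.6 kcal/mol too low. And the overall energy? Counted from the start, the final form is 7.0 kcal/mol higher, and that leaves 14.6 kcal/mol for the reverse step. The guess of -2.0 kcal/mol for the end minus the start proved 9.0 kcal/mol too low.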